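Let me look at what is drawn. The ketone `C[C@H:8]1[CH:1]=[C:7](C2CCC2)[CH2:6][C:5]1=[O:2]` has a five-membered ring. I walk round it with the labels. C5 is the carbonyl carbon, with O2 on it. On one side of C5 stands C6, a methylene. On the other side stands C8, which carries a methyl group and one hydrogen. C8 is a stereocentre. Next to C8 comes C1, a ring carbon with one hydrogen. C1 is doubly bonded to C7, and C7 closes the ring to C6. C7 also carries the cyclobutyl group. The methyl group stands on a neighbour of the carbonyl carbon, and the cyclobutyl group stands on the double bond.

Now the bonds. C8-C5 breaks. C6-C5 breaks. That frees the carbonyl carbon, and it leaves with O2 as carbon monoxide, `[C-:5]#[O+:2]`. C5-O2 rises to the triple bond of carbon monoxide. C8-C1 rises to a double bond. C7-C6 rises to a double bond. C1-C7 drops to a single bond. What remains of the ring is a diene with four carbons in a row: C8, C1, C7, C6.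

Here is the fork. The bonds are the same on both paths, and the paths go by the geometry of the C8-C1 double bond in the diene. The E-alkene path ends in `[CH2:6]=[C:7](/[CH:1]=[CH:8]/C)C1CCC1`. The Z-alkene path ends in `[CH2:6]=[C:7](/[CH:1]=[CH:8]\C)C1CCC1`. The question is what happens to the methyl group on C8 as the ring opens.

The forecaster reasoned that C8 would rotate as the ring opens. It reasoned that the methyl group would swing outward into open space on the E-alkene path. It reasoned that the methyl group would turn inward toward the hydrogens on C6 on the Z-alkene path. The forecaster expected that this inward turn would bring a contact into the Z-alkene transition state. The forecaster expected that the E-alkene path would have the lower barrier. It judged that the contact would be only partly developed at the transition state. The forecaster thought that this would set the size of the gap.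

The level is ωB97M-V/def2-TZVP//B3LYP-D3(BJ)/def2-SVP in the gas phase and the energies are given in electronic energy, unless something else is named; a barrier is counted from the reactant at its lowest located minimum. On the order of the two paths: the blind forecast that the E-alkene path would have the lower barrier holds: the barrier in electronic energy above the reactant at its lowest located minimum at ωB97M-V/def2-TZVP//B3LYP-D3(BJ)/def2-SVP in the gas phase on the Z-alkene path, 60.7 kcal/mol, is higher than that on the E-alkene path, 55.5 kcal/mol. The blind forecast of 3.0 kcal/mol for the gap by which the E-alkene path would lie below the other, both barriers taken in electronic energy above the reactant at its lowest located minimum at ωB97M-V/def2-TZVP//B3LYP-D3(BJ)/def2-SVP in the gas phase, came out 2.2 kcal/mol too small.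

Now I commit to the standing of the two paths. The E-alkene path is favoured over the Z-alkene path, of the paths computed, and the barrier in electronic energy above the reactant at its lowest located minimum at ωB97M-V/def2-TZVP//B3LYP-D3(BJ)/def2-SVP in the gas phase of the E-alkene path lies 5.2 kcal/mol below that of the Z-alkene path.

Next I go to the transition states. The bond orders are of Wiberg's kind, in the IAO basis and the charges are IAO charges, at B3LYP-D3(BJ)/def2-SVP. I start with the E-alkene path, where C6-C5 has covered 56% of the way to its product bond order at the E-alkene transition state. At the E-alkene transition state, C8-C5 and C6-C5 are about equally far along. I turn to the Z-alkene path, where C6-C5 has covered 61% of the way to its product bond order at the Z-alkene transition state. At the Z-alkene transition state, C6-C5 and C8-C5 are about equally far along. Now I set the two saddle points side by side. The two paths are about the same in the share of its change in bond order that C8-C5 has made, the charge on C8, the charge on C6 and the charge on C5, all at the transition state.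

One more check on the pair of barriers remains. The barrier in electronic energy above the reactant at its lowest located minimum at B3LYP-D3(BJ)/def2-SVP in the gas phase on the Z-alkene path, 57.3 kcal/mol, is higher than that on the E-alkene path, 52.5 kcal/mol. Last come the two ends of each path, the ketone and the separated products. The reaction energy in electronic energy between the separate, relaxed molecules of the two sides at ωB97M-V/def2-TZVP//B3LYP-D3(BJ)/def2-SVP in the gas phase on the E-alkene path, 24.2 kcal/mol, is lower than that on the Z-alkene path, 27.1 kcal/mol.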